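`CCC[C:9](=[O:1])[CH:4]=[C:6]=[O:7].C[CH:5]=[O:2]>>CCC[C:9]1=[CH:4][C:6](=[O:7])[O:2][C@@H:5](C)[O:1]1`

`c1ccc(O[C:9]([CH:4]=[C:6]=[O:7])=[O:1])cc1.C[CH:5]=[O:2]>>C[C@@H:5]1[O:1][C:9](Oc2ccccc2)=[CH:4][C:6](=[O:7])[O:2]1`

One class holds both reactions shown: taken from left to right as drawn, either one is a [4+2] cycloaddition of an alpha-oxoketene with a carbonyl compound to a 1,3-dioxin-4-one.

Same in both reactions: acetaldehyde stands on the left-hand side, with its carbonyl pair C5 and O2, and beside it an alpha-oxoketene whose chain runs O1, C9, C4, C6, O7. The right-hand side of each is one molecule with a six-membered ring. Going round that ring: O1, C9, C4, C6, O2, C5, and back to O1. O7 stays outside it, as the carbonyl oxygen on C6.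

Two bonds form, the same two in the propyl member and the phenoxy member: O1-C5 and C6-O2. They close the ring. No pair of atoms comes apart. O1-C9 drops to a single bond. C4-C6 drops to a single bond. C5-O2 drops to a single bond. C9-C4 rises to a double bond, so the ring's one carbon-carbon double bond lies between C9 and C4.

The one changed group is the substituent on C9: a propyl chain in the propyl member, and in the phenoxy member a phenoxy group, joined to C9 through its own oxygen. On the left-hand side it stands on the carbonyl carbon C9, bonded to O1 and C4. On the right-hand side it stands on the same atom, now a ring carbon. So the group sits directly on an atom whose bonds change. C9 takes no new bond itself: O1-C5 starts at its neighbour O1, and C6-O2 lies further off, on the other side of C4.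

The four numbers rest on the structures optimised at B3LYP-D3(BJ)/def2-SVP; either member's reaction energy is a difference between the separate, relaxed molecules of the two sides: right-hand side less left-hand side; the reaction energies compared are electronic ones, for the gas phase; a difference of 1.0 kcal/mol or less is too close to call; above that, the lower reaction energy is the more negative or less positive one.

For the reaction energy at B3LYP-D3(BJ)/def2-SVP the calculation returns -34.1 kcal/mol for the propyl member and -22.0 kcal/mol for the phenoxy member; the difference comes to 12.1 kcal/mol, and the lower value belongs to the propyl member.

At ωB97M-V/def2-TZVP the reaction energy of the propyl member is -32.9 kcal/mol and that of the phenoxy member -21.1 kcal/mol; the two differ by 11.8 kcal/mol, with the propyl member the lower.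

Run the phenoxy member's reaction forwards and the propyl member's backwards, on paper: the energy of that exchange is the phenoxy member's reaction energy less the propyl member's.

On going from B3LYP-D3(BJ)/def2-SVP to ωB97M-V/def2-TZVP the reaction energy of the propyl member shifts by +1.2 kcal/mol, the one of the phenoxy member by +0.9 kcal/mol; that takes the difference from +12.1 kcal/mol to +11.8 kcal/mol: a change of 0.3 kcal/mol.

The count for this class covers 824 pairs built from 468 reactions: the median sizes are 1.3 kcal/mol for the shift of a reaction energy and 0.6 kcal/mol for the change of a difference; in eight pairs out of ten the change stays at 1.4 kcal/mol or less; of 551 pairs with a lower member at B3LYP-D3(BJ)/def2-SVP, that member is still the lower at ωB97M-V/def2-TZVP in 472, the other one in 1, and the call is too close in 78; this pair is part of that count.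

For one more pair from the class, no correction is applied: the difference at B3LYP-D3(BJ)/def2-SVP is taken over at ωB97M-V/def2-TZVP, and eight times out of ten that misses by 1.4 kcal/mol or less; the ranking is kept in 472 of 551 ranked pairs; for a single reaction energy the median shift is 1.3 kcal/mol, two times the difference's 0.6 kcal/mol or more; the accuracy of either level is not what these counts test.

For this pair the rule is off by 0.3 kcal/mol, a miss within the 1.4 kcal/mol that covers eight pairs in ten; the ranking is the same both times: the propyl member lies lower at B3LYP-D3(BJ)/def2-SVP and at ωB97M-V/def2-TZVP.

How often such an estimate holds was counted on some computed cases of the class; for further cases it may hold less often.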